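The question is what the step `C[C@H:2]1[CH:1]=[C:8](C=O)[CH2:7][C:3]1=[O:4]>>C/[CH:2]=[CH:1]/[C:8](C=O)=[CH2:7].[C-:3]#[O+:4]` does at its labelled atoms, and what the count of molecules on its two sides says of it. The reactant `C[C@H:2]1[CH:1]=[C:8](C=O)[CH2:7][C:3]1=[O:4]` is a ketone with a five-membered ring, a methyl group on one carbon next to the carbonyl carbon, a methylene group on the other, and a formyl group on the ring double bond. The step drawn here, read from left to right, is a cheletropic loss of carbon monoxide from a cyclic ketone to a diene. The carbonyl carbon is C3, double-bonded to O4 and held in the ring by C2 and C7. C2 bears the methyl group and is a stereocentre as drawn, and C8 bears the formyl group and stands in the ring double bond to C1. Two bonds break, C2-C3 and C7-C3, and the ring opens with the loss of C3 and O4. The product side holds the open-chain diene `[CH2:7]=[C:8](C=O)/[CH:1]=[CH:2]/C` and carbon monoxide `[C-:3]#[O+:4]`, drawn with a formal negative charge on C3 and a formal positive charge on O4. In the diene, C2-C1 rises to a double bond, C8-C7 rises to a double bond, and C1-C8 drops to a single bond. The stereocentre at C2 is gone. C3-O4 rises to the triple bond of carbon monoxide. A single level serves throughout, B3LYP-D3(BJ)/def2-SVP in the gas phase, for geometries and harmonic frequencies too; the class is one in which one molecule becomes two; each reaction energy is the difference between the separate, relaxed molecules of the two sides: what the product side has, less what the reactant side has; free energies are for ideal gases at 298.15 K, each species at 1 atm. This step's reaction energy is 28.5 kcal/mol in electronic energy and 13.7 kcal/mol in free energy: a correction of -14.8 kcal/mol. -12.2 kcal/mol is the entropy term by itself: splitting one molecule into two trades vibration for translation and rotation; zero-point energy and thermal enthalpy make up the other -2.6 kcal/mol of the correction. Over all 8,144 computed steps in which one molecule becomes two, whatever their class, none larger than 24 non-hydrogen atoms, -15.1 kcal/mol is the median correction, and from -17.1 kcal/mol to -13.3 kcal/mol lie four in five; without a class to go by, the estimate is the electronic reaction energy less 15.1 kcal/mol, give or take 2.0 kcal/mol. The margin is too narrow for some kinds of splitting, though, which take off about 18 kcal/mol. In this class by itself 454 steps are counted: a median correction of -14.8 kcal/mol, with four in five from -15.3 kcal/mol to -14.1 kcal/mol; this step's own correction lies inside that range. To estimate the reaction energy in free energy of a further step of this class, take 14.8 kcal/mol off its electronic reaction energy and allow 0.7 kcal/mol, as far as that range reaches from the median; the margins told here describe the correction's spread, not the reaction energy's accuracy. For this step the count of molecules alone leads to 13.4 kcal/mol, the calculation to 13.7 kcal/mol: a gap of 0.3 kcal/mol, inside the count's margin of 2.0 kcal/mol. The class's rule on this step: 28.5 kcal/mol less 14.8 kcal/mol gives 13.7 kcal/mol, which is the computed value to the tenth; of the two the class's rule lands nearer.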